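How high is the barrier when this amide closes its ring on gold? Here is the step, start to end.

`[Au+:4]<-1(<-[C:1]2N(C=CN2c2c(C)cccc2C)c2c(C)cccc2C)<-[CH:2]#[C:3]1CN[C:5](=[O:6])[C@H]1Nc2c(c(Cl)cc(c2)Cl)C(=O)C1>>[Au:4](/[CH:2]=[C:3]1/[O:6][C:5](=[NH+]C1)[C@H]1Nc2c(c(Cl)cc(c2)Cl)C(C1)=O)<-[C:1]1N(C=CN1c1c(cccc1C)C)c1c(cccc1C)C`

The step is the attack of an amide oxygen on an alkyne bound to gold. Arrows in the drawing mark ligand atoms that lend electrons to the metal, and neighbouring carbons with arrows are held side-on as one unit. The neural network potential OrbMol v2 produced both geometries and energies. In the starting complex Au4 carries a dixylyl imidazolylidene carbene. Au4 also holds the alkyne C2-C3 side-on. C2 carries one hydrogen, and C3 carries a methylene that leads through a nitrogen to the amide carbon C5, which bears O6. The ring that closes holds C3, O6, C5, the nitrogen and the methylene carbon. As drawn, C3-O6 forms, and Au4-C3 breaks. The system bears one positive charge in all, and no counterion was included.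

The forecaster saw the drawing, the kind of step and a note on the starting form, and no number. It took the carbene for a strong donor whose two xylyl rings stood roughly perpendicular to the ring plane, shielding the metal while leaving open the far face of the alkyne, where O6 had to arrive. It reasoned that the cationic metal pulled density from the terminal alkyne and left internal C3 the more electrophilic end, as C3 carried the alkyl branch and bore positive charge better, and that the metal slipped toward C2, stretching Au4-C3 well before the new bond was complete. It noted that the ordinary amide conformation already placed O6 on the same side as the propargylic methylene, and that the charged complex strongly attracted this good nucleophile in the gas phase. The costs it counted were bending the alkyne, slipping the metal and ring strain in the exo closure, and it allowed that contacts from the amide or the ketone-bearing ring might stabilise the start and raise a barrier it still judged low. It pictured the saddle as fairly early but distinctly bond-forming, with the metal nearly singly bound to C2. It called the step clearly downhill, as a side-on alkyne bond gave way to a strong metal-vinyl bond and a delocalised protonated oxazoline cation.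

Now the calculation.

Energies are gas-phase electronic energy, counted from the starting minimum, unless noted; a small network taught on like steps at ωB97M-V/def2-TZVPD adjusted the electronic energies and left the geometries unchanged. This step has a barrier of 7.0 kcal/mol in electronic energy. The barrier is that of a single initial conformer. For the barrier in electronic energy the forecast came to 9.0 kcal/mol, 2.0 kcal/mol too high. The step ends 3.2 kcal/mol below its start in electronic energy, which leaves a return barrier of 10.2 kcal/mol in electronic energy. The forecast of -13.0 kcal/mol for end minus start in electronic energy lay 9.8 kcal/mol too low. The free energy of the step at 298 K comes to -0.5 kcal/mol, and the step carries a free energy barrier of 7.5 kcal/mol at 298 K and one atmosphere (Grimme's treatment of low modes). The correction enters the electronic energy only, and the thermal terms are the potential's own.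

C3-O6 is 2.01 Å at the top of the barrier and 1.48 Å in the final form. On C3-O6 in the transition structure the forecaster said 2.02 Å, which is 0.01 Å too long. In the starting form Au4-C3 is 2.25 Å, at the top of the barrier 2.67 Å, in the final form 2.88 Å. On Au4-C3 at the transition state the forecaster named 2.65 Å, which is 0.02 Å too short. OrbMol v2 aims to copy ωB97M-V/def2-TZVPD. Au4-C2 comes to 2.10 Å at the top of the barrier, against 2.20 Å in the starting form and 2.05 Å in the final form. At the top of the barrier C2-C3 reads 1.25 Å; it is 1.22 Å in the starting form and 1.31 Å in the final form. O6-C5 stands at 1.24 Å at the top of the barrier, against 1.22 Å in the starting form and 1.29 Å in the final form. At the top of the barrier the angle Au4-C2-C3 comes to 102°; it is 76° in the starting form and 116° in the final form. The angle C1-Au4-C2 moves from 172° at the top of the barrier to 167° in the final form. The earlier and later steps of the cycle were not calculated.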